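Every bond you see at the start is still there at the end, and the start and the end are drawn alike. Our first molecule, case A, is `[F:8]C(F)([c:9]1ccc[cH:10][c:2]1-[c:3]1[c:6]([CH3:7])[nH]c([c:5]1[CH3:1])C(Nc1ccc(S(C)(=O)=O)cc1)=O)F`. Our second, case B, is `[cH:11]1[c:17]([c:14](ccc1)[C:16](F)(F)F)-[n:15]1[c:12](cc(/C=C2/NC(C)=C(C(O)=O)C2=O)[c:13]1C)[CH3:18]`. Both energies and geometries were taken from OrbMol v2, a neural network potential. What is alike at the moving part? Each axis joins a five-membered ring to a benzene ring. What differs there? Case A holds the axis at a ring carbon, with the ring nitrogen two bonds away, next to C6, while in case B the ring nitrogen N15 is itself the axis atom, bonded to C12, C13 and C17. Each shows a turn about the bond that joins two aromatic rings, through the plane. What flanks each axis? Around C3-C2 of case A, C5 bears a methyl group, C6 bears a methyl group, C10 bears a hydrogen and C9 bears a trifluoromethyl group. Around N15-C17 of case B, C13 bears a methyl group, C12 bears a methyl group, C11 bears a hydrogen and C14 bears a trifluoromethyl group.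

Take case A first. What meets what on the way over? Going through the plane brings C6 of case A past C10 and C5 past C9. How far do the rings turn? The angle between the two ring planes of case A goes from about 80° in the form it leaves to 6° at the transition state and to about 90° in the form it reaches. The torsion angle C6-C3-C2-C9 of case A measures 171° at the transition state. Where do the edges meet? Where C6 of case A passes C10, the nearest approach is H7···H10 at 1.93 Å. On the edge where C5 of case A faces C9, the closest contact at the transition state is H1···F8 at 2.13 Å. What does the axis do? C3-C2 of case A goes from 1.48 Å in the form it leaves to 1.51 Å at the transition state and to 1.48 Å in the form it reaches. And the angle at C3? In the form it leaves the angle C5-C3-C2 of case A is 125°, at the saddle point 134°, in the form it reaches 126°. What does the climb cost? Energies are gas-phase electronic energy, measured from the starting minimum. The computation finds a 28.1 kcal/mol barrier for case A. Each barrier comes from one starting conformer only. And the far side of the step? The end minus the start of case A is 0.4 kcal/mol, too little to call one the lower.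

Now turn to case B. What meets what here? At the saddle point C12 of case B faces C11 and C13 faces C14. How far do these rings turn? The twist about N15-C17 of case B is about 85° in the form it leaves, 17° at the transition state and about 85° in the form it reaches. At the transition state, where C12 of case B meets C11, H18···H11 is down to 1.91 Å. Look at C16, the trifluoromethyl carbon bonded to C14. A turn about C14-C16 of case B comes with the motion. The calculation places a saddle point 38.4 kcal/mol above the start for case B. End minus start of case B comes to 0.0 kcal/mol, and the two count as level.

How do the two compare? From case A to case B the barrier goes up by 10.3 kcal/mol. What does that gap tell you? These are different molecules, so a gap in barrier need not come from the axis alone. Case A carries an amide on its five-membered ring, and case B carries a second five-membered ring bearing a carboxylic acid group. Each molecule has a single computed saddle point here, and others may exist. And what was the calculation trained on? The potential imitates ωB97M-V in def2-TZVPD.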